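What could the forecaster see, and what could it not? The forecaster saw the structures, the bond marked as breaking, the level and the medium. Every energy, length and charge of the calculation stayed hidden from it. The same drawing is where a reader has to begin: `C[C:7](C)([C:3](=[O:9])[O-:5])[C:6](c1cccc(Cl)c1)=[O:8]>>C[C:7](C)=[C:6](c1cccc(Cl)c1)[O-:8].[C:3](=[O:9])=[O:5]`.

As drawn, from left to right, this step is a loss of carbon dioxide from a beta-keto carboxylate.

C7 carries two methyl groups and is bonded to two carbons that each bear oxygen: C3, the carboxylate carbon with O5 and O9, and C6, the ketone carbon with O8. C6 also holds a benzene ring with a chlorine at the meta position. The formal negative charge stands on O5 on the left and on O8 on the right. Only C3-C7 breaks. C3 leaves with both its oxygens as carbon dioxide, O5-C3 rises to a double bond, C7-C6 rises to a double bond and C6-O8 drops to a single bond.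

Three questions open up at this point: how high the barrier is, how long C3-C7 is at the transition state, and where on the path that point lies.

The forecaster reasoned that the carboxylate would be a decent leaving group. It thought that breaking a carbon-carbon single bond would still cost energy before the enolate was developed. The forecaster judged a figure for the barrier from those two points. It argued that the stabilisation from the enolate would become available only once C7 had rehybridized toward planarity. It expected the carbon dioxide to be approaching linearity by then, yet to be short of it. The forecaster pictured C3-C7 well beyond a normal single bond at the transition state. The forecaster concluded that the transition state would be late.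

Is there a saddle point to speak of? The calculation locates one, with a single imaginary frequency of 215i cm-1. How long is the bond in question there? The optimised structures have C3-C7 measuring 1.57 Å at the reactant end of the path and C3-C7 measuring 2.61 Å at the transition state. The forecast of 2.20 Å for C3-C7 proved 0.41 Å too short.

The height of the barrier is the next unknown. Before any figure, the terms have to be fixed: energies are given in electronic energy at ωB97M-V/def2-TZVP//B3LYP-D3(BJ)/ma-def2-SVP (with p functions on hydrogen) in a conductor-like polarizable continuum model of water and a barrier is counted from the minimum at the reactant end of the path, unless something else is named; the geometries were optimised in that medium too. Does the continuum itself matter to that height? Going from the gas phase to a conductor-like polarizable continuum model of dichloromethane at B3LYP-D3(BJ)/ma-def2-SVP (with p functions on hydrogen), both on the geometries optimised in a conductor-like polarizable continuum model of water, in electronic energy, raises the barrier, counted from the reactant at its lowest located minimum, by 7.6 kcal/mol. For the medium of the geometries, going from the gas phase to a conductor-like polarizable continuum model of water at B3LYP-D3(BJ)/ma-def2-SVP (with p functions on hydrogen), both on the geometries optimised in a conductor-like polarizable continuum model of water, in electronic energy, raises the barrier, counted from the reactant at its lowest located minimum, by 8.5 kcal/mol. And how much hangs on the method chosen for the energy? On the geometries optimised at B3LYP-D3(BJ)/ma-def2-SVP (with p functions on hydrogen), the saddle point's and those of the minima on both sides, the barrier in electronic energy above the minimum at the reactant end of the path in a conductor-like polarizable continuum model of water comes to 23.2 kcal/mol at B3LYP-D3(BJ)/ma-def2-SVP (with p functions on hydrogen), 19.6 kcal/mol at B3LYP-D3(BJ)/def2-TZVP, 24.2 kcal/mol at M06-2X/def2-TZVP, 22.5 kcal/mol at PBE0-D3(BJ)/def2-TZVP and 25.1 kcal/mol at ωB97M-V/def2-TZVP. The blind forecast of 25.0 kcal/mol for the barrier in electronic energy above the minimum at the reactant end of the path at ωB97M-V/def2-TZVP//B3LYP-D3(BJ)/ma-def2-SVP (with p functions on hydrogen) in a conductor-like polarizable continuum model of water proved 0.1 kcal/mol too low, which counts as a hit.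

What lies at the far end of the path? The step comes with a 22.9 kcal/mol reaction energy between the minima at the two ends of the path, in electronic energy at ωB97M-V/def2-TZVP//B3LYP-D3(BJ)/ma-def2-SVP (with p functions on hydrogen) in a conductor-like polarizable continuum model of water.

One thing is still open: what the electrons have done at the saddle point. Charges are IAO charges and bond orders are Wiberg bond orders in the IAO basis, at B3LYP-D3(BJ)/ma-def2-SVP (with p functions on hydrogen). Has charge moved on the two carbons of the breaking bond? The carbon of the departing group shows 0.51 e on C3 at the reactant end of the path beside 0.66 e on C3 at the transition state. Its partner shows -0.06 e on C7 at the reactant end of the path beside -0.16 e on C7 at the transition state. What of the bonds around C6? The calculation finds a bond order of 1.48 for C7-C6 and a bond order of 1.34 for C6-O8. What of the two bonds at C3 that remain? They come to a bond order of 1.85 for O5-C3 and a bond order of 1.85 for C3-O9. And the bond that breaks? It stands at a bond order of 0.11 for C3-C7, and C3-C7 has made 89% of its change in bond order.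

That leaves the place of this saddle point on the path. The blind forecast that the transition state would be late holds: this is a late transition state.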